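In `C#[C:8][CH:9](C)[CH2:1][C:7](C)=O` the carbonyl carbon C7 carries a methyl group and the oxygen, and its third neighbour is the methylene carbon C1. Next along the chain stands C9, a carbon that bears a methyl group of its own and the alkyne. The alkyne is attached through its internal carbon C8, and its other carbon is a terminal one bearing hydrogen. Two carbons of the chain thus separate C7 from C8, and no heteroatom sits on C1, C9 or C8. The reaction as drawn is `C#[C:8][CH:9](C)[CH2:1][C:7](C)=O>>C[CH:9]=[CH2:1].C#[C:8][C:7](C)=O`.

Reading the scheme across the arrow, C7-C8 forms, C7-C1 breaks and C8-C9 breaks, while C9-C1 rises to a double bond. The methyl group and the oxygen on C7 stay with that carbon and leave with the alkyne, whereas C1 and C9 depart with the methyl group on C9. The two fragments are `[CH2:1]=[CH:9]C` and `C#[C:8][C:7](C)=O`. In the transition state the reacting atoms form a ring of four atoms: C7, C1, C9 and C8. In what follows, by bond order is meant the Wiberg bond order in the IAO basis, by charge the IAO charge.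

What would one expect from these structures? The forecaster reasoned that a four-centre rearrangement of this kind was formally forbidden and would carry a large barrier. It reasoned that the carbonyl pi system could bridge C1 and C8 and so lower the cost, and it expected the terminal alkyne to be easy to approach. Even then the barrier should be high, since no low-energy pericyclic channel would exist. The sequence was expected to begin with the acyl group. The forecaster pictured C7 sliding from C1 toward C8 with C8-C9 still intact. Only when C7-C8 was substantially made should C8-C9 let go. The forecaster concluded that the path would run in two stages through a single transition state. The forecaster reasoned that the transition state would be central, since the products should be comparable in stability to the reactant and the bridged acyl group would sit between C1 and C8.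

For the path itself, barriers are counted from the minimum at the reactant end of the path; unless something else is named they are given in electronic energy, in the gas phase, at B3LYP-D3(BJ)/def2-SVP. Three distances are worth watching along it: the gap C7-C8 that must close, and the bonds C7-C1 and C8-C9 that must break. 4% into the stretch of the path in which the bonds change, the electronic energy at B3LYP-D3(BJ)/def2-SVP in the gas phase stands at 27.8 kcal/mol above the minimum at the reactant end of the path; C7-C8 is 2.15 Å long (bond order 0.10), C7-C1 is 1.53 Å long (0.94), C8-C9 is 1.57 Å long (0.97).

How high does the path reach at the saddle point? The climb comes out as a barrier of 81.9 kcal/mol in electronic energy above the minimum at the reactant end of the path at B3LYP-D3(BJ)/def2-SVP in the gas phase. Beside it stands a barrier of 85.2 kcal/mol in electronic energy above the minimum at the reactant end of the path at ωB97M-V/def2-TZVP//B3LYP-D3(BJ)/def2-SVP in the gas phase. The blind forecast of 60.0 kcal/mol for the barrier in electronic energy above the minimum at the reactant end of the path at B3LYP-D3(BJ)/def2-SVP in the gas phase lies 21.9 kcal/mol under the calculated value.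

And where on the path does the saddle point lie? The transition state comes at 49% of the stretch of the path in which the bonds change. The blind forecast that the transition state would be central holds: judged by how far the bond changes have come, the transition state is central.

Do the bonds change together or one after the other? Each bond has its own mark on the path. C7-C8 is half changed at 38% of the stretch of the path in which the bonds change, and C8-C9 is half changed at 40% of that stretch. C7-C1 is half changed at 63% of that stretch. At the transition state, C7-C1 is less advanced than C7-C8, and C8-C9 is further along than C7-C1 at the transition state. Along the path C7-C8 changes before C7-C1. Turning to the two bonds that break, the blind forecast that C7-C1 would change before C8-C9 along the path does not hold: along the path C7-C1 lags behind C8-C9. The forecast that the path would run in two stages does not hold: the path runs in one stage.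

Past the saddle point, the same three distances remain to be read. 98% into the stretch of the path in which the bonds change, the electronic energy at B3LYP-D3(BJ)/def2-SVP in the gas phase stands at 44.5 kcal/mol above the minimum at the reactant end of the path; C7-C8 is 1.47 Å long (bond order 1.00), C7-C1 is 2.32 Å long (0.10), C8-C9 is 2.48 Å long (0.03). The point at 98% of that stretch is not the path's end: its energy stands 20.0 kcal/mol above the minimum at the product end of the path. The calculation gives a 24.5 kcal/mol reaction energy in electronic energy between the minima at the two ends of the path at B3LYP-D3(BJ)/def2-SVP in the gas phase. In electronic energy at this level, the products thus lie further above the reactant than the forecast of comparable stability suggested.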